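How do I read this ring and the two molecules it gives?

Start from the drawing: `CC[C@@H:1]1[CH:3]=[CH:2][CH2:7][N:4]=[N:6]1>>CC/[CH:1]=[CH:3]/[CH:2]=[CH2:7].[N:4]#[N:6]`. The step drawn here, read from left to right, is a retro-Diels-Alder loss of dinitrogen from a 3,6-dihydropyridazine to a diene.

Look at the carbons that hold the nitrogens. C1 carries an ethyl group and one hydrogen, and it is a stereocentre as drawn. C7 is a methylene carbon with two hydrogens. C1 is bonded to N6, C7 is bonded to N4, and a double bond joins N4 and N6. On the other side, C1 is bonded to C3, C7 to C2, and a double bond joins C3 and C2. The reactant is a single six-membered ring. The product side holds two molecules: an open-chain diene, with the ethyl group on C1 and a terminal methylene at C7, and dinitrogen, made of N4 and N6. C1-N6 breaks. C7-N4 breaks. C1-C3 rises to a double bond. C2-C7 rises to a double bond. C3-C2 drops to a single bond. N4-N6 rises to a triple bond. Across C1-C3, the ethyl group and C2 are drawn trans.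

One set of geometries, optimised at B3LYP-D3(BJ)/def2-SVP, serves both levels; each reaction energy is taken between the separate, relaxed molecules of the two sides; all energies are electronic energies in the gas phase. At M06-2X/def2-TZVP this step's reaction energy is -38.1 kcal/mol; at ωB97M-V/def2-TZVP it is -36.8 kcal/mol, a shift of +1.3 kcal/mol. Over 345 counted steps of this class, the median shift is +1.1 kcal/mol and eight of ten fall between +0.6 kcal/mol and +1.8 kcal/mol; among those counted, this step lies inside that span. Given a further step of the class, its reaction energy at M06-2X/def2-TZVP plus 1.1 kcal/mol stands for the one at ωB97M-V/def2-TZVP, give or take 0.7 kcal/mol (how far that span reaches from its median); the margin tells how well the one level can stand in for the other in this class, not how accurate either is. Worked on this step, -38.1 kcal/mol plus 1.1 kcal/mol makes -37.0 kcal/mol; at ωB97M-V/def2-TZVP the calculation gives -36.8 kcal/mol, a gap of 0.2 kcal/mol, inside the margin.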